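Notes to self on the ring closure of `C[C:5](=[C:2]=O)[CH:7]=[C:8](C)C` to `C[C:5]1=[CH:7][C:8](C)(C)[C:2]1=O`.

Start with what sits where. C2 is the central carbon of the cumulated unit: doubly bonded to its oxygen on one side and to C5 on the other. C5 carries a methyl group and is singly bonded to C7. C7 has one hydrogen and is doubly bonded to C8, and C8 carries two methyl groups. The chain of reacting atoms therefore runs C2, C5, C7, C8, with the two ends unbonded in the reactant.

In the product the ends are joined: C8-C2 forms. C5-C2 drops to a single bond, C5-C7 rises to a double bond, and C8-C7 drops to a single bond. The oxygen stays doubly bonded to C2, now as a ring ketone, and C8 ends up as a carbon with four carbon neighbours. At the saddle point the reacting atoms form a ring of four atoms.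

The geometries, the saddle point's and those of the minima on both sides, were optimised at B3LYP-D3(BJ)/def2-SVP; every other level is a single point on those geometries.

Convention for the energies: barriers are counted from the minimum at the reactant end of the path; unless something else is named they are given in electronic energy, in the gas phase, at B3LYP-D3(BJ)/def2-SVP.

How high is the climb at the geometry's own level? For the closure the calculation gives a 29.4 kcal/mol barrier in electronic energy above the minimum at the reactant end of the path at B3LYP-D3(BJ)/def2-SVP in the gas phase. How do the two ends of the path compare there? The answer is a reaction energy of 0.3 kcal/mol in electronic energy between the minima at the two ends of the path at B3LYP-D3(BJ)/def2-SVP in the gas phase.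

Next, what comes out with the dispersion term left off? The single points yield a 29.7 kcal/mol barrier in electronic energy above the minimum at the reactant end of the path at B3LYP/def2-SVP//B3LYP-D3(BJ)/def2-SVP in the gas phase, and going from B3LYP-D3(BJ)/def2-SVP to B3LYP/def2-SVP//B3LYP-D3(BJ)/def2-SVP, in electronic energy in the gas phase, moves the barrier, counted from the minimum at the reactant end of the path, by 0.3 kcal/mol, which counts as about the same. Between the ends this level has a reaction energy of 0.2 kcal/mol in electronic energy between the minima at the two ends of the path at B3LYP/def2-SVP//B3LYP-D3(BJ)/def2-SVP in the gas phase.

Then the remaining level. Here the closure has a 32.3 kcal/mol barrier in electronic energy above the minimum at the reactant end of the path at M06-2X/def2-TZVP//B3LYP-D3(BJ)/def2-SVP in the gas phase. The end-to-end value is a reaction energy of 0.4 kcal/mol in electronic energy between the minima at the two ends of the path at M06-2X/def2-TZVP//B3LYP-D3(BJ)/def2-SVP in the gas phase. As for the shift, going from B3LYP-D3(BJ)/def2-SVP to M06-2X/def2-TZVP//B3LYP-D3(BJ)/def2-SVP, in electronic energy in the gas phase, raises the barrier, counted from the minimum at the reactant end of the path, by 2.8 kcal/mol.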